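`CCOC(=O)C[C@@:2]1([Cl:7])[N:4]=[N:1]1`

Which of the bonds C2-N4, C2-N1 and N4-N1 have to be made or broken in `CCOC(=O)C[C@@:2]1([Cl:7])[N:4]=[N:1]1>>CCOC(=O)C[C:2][Cl:7].[N:4]#[N:1]`?

The step drawn here, read from left to right, is a loss of dinitrogen from a diazirine to a carbene.

Two bonds break, C2-N4 and C2-N1. The drawing has no pair of atoms that are unbonded on the left and bonded on the right, so no bond forms.

What is the molecule on the left? It is a three-membered ring of C2, N4 and N1. N4 and N1 are joined to each other by a double bond, and each of them is joined to C2 by a single bond. C2 is the only carbon of the ring and has four single bonds: to N4, to N1, to Cl7 and to the methylene carbon of a side chain. From that methylene carbon the chain runs on to the carbonyl carbon of an ethyl ester group.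

What sits at the reacting atoms? N4 and N1 bear nothing beyond each other and C2. Cl7 and the methylene carbon are the two substituents on C2. The ester group stands one carbon away from C2, with the methylene carbon between them, and none of its atoms carries a label. No atom in either drawing carries a formal charge.

What stands on the right? There are two molecules. One is dinitrogen, in which N4-N1 is a triple bond. The other is the carbene, whose C2 now bears only two groups, Cl7 and the methylene carbon, with the ester chain intact beyond it.

And C2-Cl7? The drawing shows it as a single bond on both sides of the arrow.

B3LYP-D3(BJ)/def2-SVP, gas phase, for energies, geometries and harmonic frequencies alike; in this class one molecule passes through the saddle point, and both barriers count from the reactant at its lowest located minimum.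

Zero-point energy is what a molecule's vibrations keep at absolute zero; a barrier takes in its change from starting point to saddle point.

In electronic energy 34.4 kcal/mol, with zero-point energy 32.1 kcal/mol: this reaction's correction comes to -2.3 kcal/mol.

53 reactions of the class are counted: their median correction is -2.0 kcal/mol, and four of five run from -2.4 kcal/mol to -1.7 kcal/mol.

For a further reaction of the class: its electronic barrier less 2.0 kcal/mol, margin 0.4 kcal/mol: enough in at least four of five counted reactions.

34.4 kcal/mol less 2.0 kcal/mol leaves 32.4 kcal/mol; computed: 32.1 kcal/mol; the gap, 0.3 kcal/mol, lies inside the margin.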